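`[BH3-:2][NH3+:3].N#Cc1cccc([C:5](C(F)(F)F)=[O:1])c1`

Look first at what is drawn on the board. Both ketones have a carbonyl carbon, C5, doubly bonded to O1 and carrying a trifluoromethyl group and an aryl ring. Both meet `[BH3-:2][NH3+:3]`, in which H2 sits on boron, B2, and H3 sits on nitrogen, N3. For the 3-cyanophenyl member, you can write the step as `[BH3-:2][NH3+:3].N#Cc1cccc([C:5](C(F)(F)F)=[O:1])c1>>[BH2:2][NH2:3].N#Cc1cccc([C@@H:5](C(F)(F)F)[OH:1])c1`. So what has to happen? H2-C5 forms and H3-O1 forms, B2-H2 breaks and H3-N3 breaks, and C5-O1 drops to a single bond.

What differs between the two members? The compared ketones are `N#Cc1cccc([C:5](=[O:1])C(F)(F)F)c1` and `COc1cccc([C:5](=[O:1])C(F)(F)F)c1`. The ring stands directly on C5, an atom that gains a bond. The cyano or methoxy group stands on that ring, two ring bonds away from the carbon holding C5, and neither group touches a reacting atom. That leaves you two open questions. What does this swap do to the barrier, and what do you find at each transition state?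

Start with the energies. What follows is electronic energy at ωB97M-V/def2-TZVP on geometries from B3LYP-D3(BJ)/def2-SVP in the gas phase wherever nothing else is named, with each barrier counted from the separated molecules. In the calculation, from the 3-methoxyphenyl member to the 3-cyanophenyl member the barrier in electronic energy above the separated molecules at ωB97M-V/def2-TZVP//B3LYP-D3(BJ)/def2-SVP in the gas phase goes down by 2.2 kcal/mol, from 2.9 kcal/mol to 0.7 kcal/mol.

Now turn to the transition states. By bond order is meant the Wiberg bond order in the IAO basis, by charge the IAO charge, at B3LYP-D3(BJ)/def2-SVP. The ring stands on C5. How far has H2-C5 come? H2-C5 is further along than H3-O1 at the transition state of the 3-cyanophenyl member, and H2-C5 is further along than H3-N3 at the transition state of the 3-cyanophenyl member. On the other side of the pair, H2-C5 is further along than H3-N3 at the transition state of the 3-methoxyphenyl member.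

What about the bond that H2 leaves? B2-H2 is further along than H3-O1 at the transition state of the 3-cyanophenyl member, and at the transition state of the 3-cyanophenyl member, H3-N3 is less advanced than B2-H2. For the other ketone, B2-H2 is further along than H3-O1 at the transition state of the 3-methoxyphenyl member, and B2-H2 is further along than H3-N3 at the transition state of the 3-methoxyphenyl member.

And H3, passing from N3 to O1? At the transition state of the 3-cyanophenyl member, H3-O1 and H3-N3 are about equally far along, and at the transition state of the 3-methoxyphenyl member, H3-O1 and H3-N3 are about equally far along. Where on the path do these structures stand? In the calculation, the transition state is early in both members. Now compare bond progress and charges directly, and you find that the two members are about the same in the share of its change in bond order that H3-O1 has made, the share of its change in bond order that H2-C5 has made, the share of its change in bond order that H3-N3 has made, the share of its change in bond order that B2-H2 has made, the charge on H3, the charge on N3, the charge on B2, the charge on H2, the charge on C5 and the charge on O1, all at the transition state.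

Where does the step end? The reaction energy in electronic energy between the separate, relaxed molecules of the two sides at ωB97M-V/def2-TZVP//B3LYP-D3(BJ)/def2-SVP in the gas phase for the 3-cyanophenyl member, -28.5 kcal/mol, is lower than that for the 3-methoxyphenyl member, -26.6 kcal/mol. Finally, go back to the barrier with the method that made the geometries: the barrier in electronic energy above the separated molecules at B3LYP-D3(BJ)/def2-SVP in the gas phase for the 3-cyanophenyl member, -5.4 kcal/mol, is lower than that for the 3-methoxyphenyl member, -3.0 kcal/mol.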